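`COC[C:6]#[N+:3][N-:8]/[C:2](OC)=[N:9]/C`

Which bonds have to be made, and which broken, between C6, N9 and their neighbours? You can read that off the drawing: `COC[C:6]#[N+:3][N-:8]/[C:2](OC)=[N:9]/C>>COC[c:6]1[n:9](C)[c:2](OC)[n:8][n:3]1`. As drawn, from left to right, this step is a ring closure of an N-imidoyl nitrile imine to a 4H-1,2,4-triazole.

What do you have on the left? An open chain, neutral overall, with a positive formal charge on N3 and a negative formal charge on N8. C6 is triply bonded to N3, N3 is bonded to N8, N8 is bonded to C2, and C2 carries a double bond to N9. And on the right? A neutral molecule with no formal charges and one five-membered ring. Which bond is new? C6-N9, and it closes that ring. Which bond is gone? You will find none in the drawing. Write the ring with alternating single and double bonds, and the bond orders can be read off. C2-N9 drops to a single bond. N8-C2 rises to a double bond. C6-N3, triple on the left, is a double bond on the right. What sits at the reacting atoms? C6 carries a methoxymethyl group, C2 a methoxy group, and N9 a methyl group.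

Each reaction energy is taken between the reactant and the product, each at its lowest located minimum; the comparison is of electronic energies in the gas phase; the geometries come from B3LYP-D3(BJ)/def2-SVP and stay the same at both levels. At B3LYP-D3(BJ)/def2-SVP this step's reaction energy is -53.4 kcal/mol; at B3LYP-D3(BJ)/def2-TZVP it is -51.9 kcal/mol; the shift is +1.5 kcal/mol. In this class, with 65 steps counted, the same change of level shifts the reaction energy by +1.7 kcal/mol in the median, by +1.0 kcal/mol to +2.2 kcal/mol in eight of ten; among those counted, this step lies inside that span. On a further step of the class, the estimate of the reaction energy at B3LYP-D3(BJ)/def2-TZVP is the value at B3LYP-D3(BJ)/def2-SVP plus 1.7 kcal/mol, allowing 0.7 kcal/mol, as far as that span reaches from the median; that margin is on the change of level alone. On this step: -53.4 kcal/mol plus 1.7 kcal/mol gives -51.7 kcal/mol; the value computed at B3LYP-D3(BJ)/def2-TZVP is -51.9 kcal/mol, 0.2 kcal/mol away, inside the margin; taken over unchanged, the value at B3LYP-D3(BJ)/def2-SVP would lie 1.5 kcal/mol from the one at B3LYP-D3(BJ)/def2-TZVP. For steps of this kind the more reliable ωB97M-V/def2-TZVP puts the reaction energy about 9 kcal/mol lower than B3LYP-D3(BJ)/def2-TZVP does, which would make it about -61 kcal/mol for this step.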